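`C[C:8]1=[C:2]([N+](=O)[O-])[CH2:7][S:5](=O)(=O)[CH2:1]1`

When this ring gives up sulfur dioxide, what moves along with the barrier as the group on C2 changes?

I start with the frame. The nitro member shows it: `C[C:8]1=[C:2]([N+](=O)[O-])[CH2:7][S:5](=O)(=O)[CH2:1]1>>C[C:8]([C:2]([N+](=O)[O-])=[CH2:7])=[CH2:1].O=[S:5]=O`. Each reactant is a five-membered ring of four carbons and one sulfur. S5 carries two oxygens. C8 carries a methyl group. C8 and C2 share the ring's double bond. C7 and C1 are the two methylene carbons, and each is bonded to S5.

I read the bond changes off the drawing. C7-S5 breaks and C1-S5 breaks. C7-C2 rises to a double bond. C8-C1 rises to a double bond. C2-C8 drops to a single bond. No atom gets a new neighbour. The ring opens into a diene, and sulfur dioxide leaves. All twelve members share this change.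

Now the difference. Only the group on C2 varies. C2 lies one bond from C7 and two bonds from C1. So C7-S5 is the breaking bond on the side of the group, and C1-S5 is the one on the side of the methyl group.

I sort the twelve by the atom that joins the group to C2. Fluoro and chloro put a halogen there. Nitro puts nitrogen there. The rest put carbon there. Tert-butyl and trifluoromethyl join through a carbon with only single bonds. The group with a ring of two oxygens and three carbons joins in the same way. Formyl joins through a carbon doubly bonded to oxygen. The members 4-bromophenyl, 4-fluorophenyl, 4-(trifluoromethyl)phenyl, pentafluorophenyl and 4-pyridyl join through a carbon of a six-membered ring.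

Three questions stand open. How high is each barrier? How long are the two breaking bonds at the saddle point? Does either length go along with the barrier?

Heights come first, and they need a convention: unless something else is named, an energy here is an electronic energy at ωB97M-V/def2-TZVP on geometries from B3LYP-D3(BJ)/def2-SVP in the gas phase, and a barrier is counted from the reactant at its lowest located minimum.

I set neighbours side by side. I begin with nitrogen on C2 against a brominated ring. In the calculation, the barrier in electronic energy above the reactant at its lowest located minimum at ωB97M-V/def2-TZVP//B3LYP-D3(BJ)/def2-SVP in the gas phase for the nitro member, 35.0 kcal/mol, and that for the 4-bromophenyl member, 35.0 kcal/mol, are about the same.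

The two halogens are next. Here the computed result is that the barrier in electronic energy above the reactant at its lowest located minimum at ωB97M-V/def2-TZVP//B3LYP-D3(BJ)/def2-SVP in the gas phase for the fluoro member, 33.9 kcal/mol, is lower than that for the chloro member, 35.5 kcal/mol.

Then I pair the oxygen-bearing five-membered ring with a fluorinated six-membered ring, and the barrier in electronic energy above the reactant at its lowest located minimum at ωB97M-V/def2-TZVP//B3LYP-D3(BJ)/def2-SVP in the gas phase for the 1,3-dioxolan-2-yl member, 35.4 kcal/mol, and that for the 4-fluorophenyl member, 35.2 kcal/mol, are about the same.

The trifluoromethyl group comes next, alone and then on a ring. The calculation has it that the barrier in electronic energy above the reactant at its lowest located minimum at ωB97M-V/def2-TZVP//B3LYP-D3(BJ)/def2-SVP in the gas phase for the trifluoromethyl member, 34.9 kcal/mol, and that for the 4-(trifluoromethyl)phenyl member, 35.0 kcal/mol, are about the same.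

Now the carbonyl group beside the nitrogen-bearing ring: the barrier in electronic energy above the reactant at its lowest located minimum at ωB97M-V/def2-TZVP//B3LYP-D3(BJ)/def2-SVP in the gas phase for the formyl member, 35.7 kcal/mol, and that for the 4-pyridyl member, 35.0 kcal/mol, are about the same.

Two members remain, and the highest barriers in electronic energy above the reactant at its lowest located minimum at ωB97M-V/def2-TZVP//B3LYP-D3(BJ)/def2-SVP in the gas phase in the series are about the same: 36.9 kcal/mol for the pentafluorophenyl member and 36.8 kcal/mol for the tert-butyl member.

The whole series spans a range of 3.0 kcal/mol between the lowest and the highest value of the barrier in electronic energy above the reactant at its lowest located minimum at ωB97M-V/def2-TZVP//B3LYP-D3(BJ)/def2-SVP in the gas phase in the series.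

I move on to geometry. How long are the two breaking bonds at the top of the climb?

The three benzene rings with one substituent give C7-S5 at 2.17 Å and C1-S5 at 2.44 Å at the transition state of the 4-bromophenyl member, C7-S5 at 2.16 Å and C1-S5 at 2.44 Å at the transition state of the 4-fluorophenyl member and C7-S5 at 2.17 Å and C1-S5 at 2.44 Å at the transition state of the 4-(trifluoromethyl)phenyl member.

The other two six-membered rings give C7-S5 at 2.45 Å and C1-S5 at 2.22 Å at the transition state of the pentafluorophenyl member and C7-S5 at 2.40 Å and C1-S5 at 2.19 Å at the transition state of the 4-pyridyl member.

For the halogens, the optimised structures have C7-S5 at 2.22 Å and C1-S5 at 2.35 Å at the transition state of the fluoro member and C7-S5 at 2.23 Å and C1-S5 at 2.39 Å at the transition state of the chloro member.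

The groups joined through a carbon with only single bonds bring C7-S5 at 2.44 Å and C1-S5 at 2.16 Å at the transition state of the 1,3-dioxolan-2-yl member, C7-S5 at 2.42 Å and C1-S5 at 2.19 Å at the transition state of the trifluoromethyl member and C7-S5 at 2.45 Å and C1-S5 at 2.15 Å at the transition state of the tert-butyl member.

That leaves C7-S5 at 2.37 Å and C1-S5 at 2.30 Å at the transition state of the nitro member and C7-S5 at 2.32 Å and C1-S5 at 2.34 Å at the transition state of the formyl member.

Does the C7-S5 distance at the transition state go along with the barrier?

Among the twelve members, in twenty of the twenty-three pairs that differ in both, the lower barrier in electronic energy above the reactant at its lowest located minimum at ωB97M-V/def2-TZVP//B3LYP-D3(BJ)/def2-SVP in the gas phase goes with the shorter C7-S5 distance at the transition state, in the other three with the longer; in five further pairs the barrier differs though that distance does not.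

And does the C1-S5 distance at the transition state go along with the barrier?

Among the twelve members, in nineteen of the twenty-four pairs that differ in both, the lower barrier in electronic energy above the reactant at its lowest located minimum at ωB97M-V/def2-TZVP//B3LYP-D3(BJ)/def2-SVP in the gas phase goes with the longer C1-S5 distance at the transition state, in the other five with the shorter; in four further pairs the barrier differs though that distance does not.

Now I turn to bond orders. By bond order is meant the Wiberg bond order in the IAO basis, by charge the IAO charge, at B3LYP-D3(BJ)/def2-SVP.

I take one member and commit to it: nitro. How far has each breaking bond come at its saddle point? C7-S5 has covered 58% of the way to its product bond order at the transition state of the nitro member, and C1-S5 has covered 57% of the way to its product bond order.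

How do the two bonds stand against each other there? At the transition state of the nitro member, C7-S5 and C1-S5 are about equally far along.

One last question remains for the series. Where on the path does the saddle point lie? The transition state is central in all twelve members.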